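Look at what is drawn on the board, and start with what sits at the reacting atoms: `[CH3:7][OH:4].COC[C:2](CC(C)C)=[O:9]>>[CH2:7]=[O:4].COC[C@H:2](CC(C)C)[OH:9]`. The step drawn here, read from left to right, is an uncatalysed transfer of two hydrogens from an alcohol to a carbonyl group.

What do you see on the left? The small molecule is methanol. Its carbon, C7, carries three hydrogens, one of them named H7, and a single bond to the oxygen O4. That oxygen carries the hydroxyl hydrogen H4, and nothing else sits on it. The other molecule is a ketone, with the carbonyl carbon C2 double-bonded to O9. What sits next to C2? On one side you find a methoxymethyl group: a methylene carbon attached to C2, then the ether oxygen, then a methyl group. On the other side you find an isobutyl group: a methylene carbon attached to C2, then a carbon that bears two methyl groups. C2 itself carries no hydrogen as drawn, and neither does O9.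

Which bonds change? Read the labels and you have four bonds to hydrogen to account for. H7 moves from carbon to carbon: H7-C7 breaks and H7-C2 forms. H4 moves from oxygen to oxygen: O4-H4 breaks and H4-O9 forms. So two bonds form and two break. The two heavy-atom bonds change their order: C7-O4 rises to a double bond, and C2-O9 drops to a single bond. The methoxymethyl and isobutyl groups keep all their bonds as drawn.

And what is new on the right? Methanol has become formaldehyde, and the ketone has become a secondary alcohol, whose C2 now bears a hydrogen and a hydroxyl group and is drawn with a defined configuration.

B3LYP-D3(BJ)/def2-SVP for energies, geometries and harmonic frequencies alike, ideal gases at 298.15 K and 1 atm each; in this class two molecules meet at the saddle point, and barriers count from the separated molecules. A Gibbs free energy of activation adds to the electronic barrier the changes in zero-point energy, thermal enthalpy and, times minus the temperature, entropy. In electronic energy 22.3 kcal/mol, in free energy 32.2 kcal/mol: this reaction's correction comes to +9.9 kcal/mol. The entropy term alone comes to +13.1 kcal/mol: at the saddle point two molecules move as one unit, and free motion has turned into vibration. 91 reactions of the class are counted: their median correction is +9.7 kcal/mol, and four of five run from +8.9 kcal/mol to +10.4 kcal/mol; here it lies inside that range. For a further reaction of the class: its electronic barrier plus 9.7 kcal/mol, margin 0.8 kcal/mol: enough in at least four of five counted reactions. 22.3 kcal/mol plus 9.7 kcal/mol makes 32.0 kcal/mol; computed: 32.2 kcal/mol; the gap, 0.2 kcal/mol, lies inside the margin. On the same geometries the more reliable ωB97M-V/def2-TZVP gives this step an electronic barrier of 31.3 kcal/mol.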